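`C[CH2:8]/[CH:3]=[N:9]\[C:1](N)=[CH2:6]`

C8-C6 and C8-C3 are the two bonds at stake in `C[CH2:8]/[CH:3]=[N:9]\[C:1](N)=[CH2:6]>>C[CH2:8][CH2:6][C:1](N)=[N+:9]=[CH-:3]`. The steps of one class all share one pattern of changing bonds between the same elements; in this step a carbon-carbon bond forms, a carbon-carbon bond breaks, a carbon-nitrogen single bond becomes a double bond and a carbon-carbon double bond becomes a single bond; the members are steps that start from one molecule, taken from a public data set and computed anew. For the class it counts which bonds change and which of them share an atom, nothing else in the molecule; no member has more than 9 non-hydrogen atoms. The reactant is an open chain with no formal charge on any atom. At one end, a methyl group sits on C8, a methylene carbon joined to C3. C3 carries one hydrogen and a double bond to N9, and N9 has a single bond to C1. C1 carries an amino group and a double bond to C6, a methylene end with two hydrogens. C3, N9, C1 and C6 stand in a row, with C8 bound to one end of that row in the reactant and to the other end in the product. C8-C3 breaks and C8-C6 forms in the same step. C1-C6 drops to a single bond and C1-N9 rises to a double bond. What is new in the product is a propyl chain on C1, made of C6, C8 and the methyl group, beside the amino group on that carbon. N9 now bears a formal positive charge and double bonds to both C1 and C3. C3, at the end of the chain, bears one hydrogen and a formal negative charge. In this class one molecule passes through the saddle point; level, geometries and harmonic frequencies: B3LYP-D3(BJ)/def2-SVP, gas phase; both barriers count from the minimum at the reactant end of the path. At absolute zero the vibrations still hold energy, the zero-point energy; its change up to the saddle point corrects the electronic barrier. For this step the calculation gives 86.0 kcal/mol in electronic energy and 83.1 kcal/mol with zero-point energy: its correction is -2.9 kcal/mol. The class is counted over 36 steps: their median correction is -2.8 kcal/mol, and four in five of them fall between -3.6 kcal/mol and -1.4 kcal/mol; the step told here lies inside that range. With only the electronic barrier of a further step in hand: take off 2.8 kcal/mol, keep 1.4 kcal/mol as margin; at least four of five counted steps lay inside. The rule's answer for this step is 83.2 kcal/mol, the calculated barrier 83.1 kcal/mol; they part by 0.1 kcal/mol: inside the margin.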